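What can be read off the drawing before any energy is asked for? In `COC(=O)[C:3]1=[CH:2][CH:5]=[CH:8]C1` the methyl ester group sits on C3, one end of the four-carbon unit C3, C2, C5, C8 inside a five-membered ring. In `FC(F)(F)[CH:7]=[O:9]` the trifluoromethyl group sits on C7, which is doubly bonded to O9. The product `COC(=O)[C@@:3]12C[C@@H:8]([CH:5]=[CH:2]1)[O:9][C@H:7]2C(F)(F)F` shows what has to happen. C3-C7 forms and C8-O9 forms. C3-C2 drops to a single bond, C5-C8 drops to a single bond, C7-O9 drops to a single bond, and C2-C5 rises to a double bond. At the transition state the reacting atoms make a ring of six atoms, in the endo shape, with the ester carbonyl group s-trans to the C3-C2 double bond.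

How high would one put the climb from the drawing alone? The forecaster reasoned that the trifluoromethyl group would make the aldehyde a willing partner. It reasoned that the ester would pull density out of the diene, so that the two partners should be poorly paired. The forecaster thought that the ring would spare any cost of reshaping the diene. It expected a price for the ester's lost conjugation and for the quaternary centre at C3. For the reaction energy, the forecaster argued that a strong carbon-oxygen double bond would be given up, and it expected only a moderate release.

Which convention has to be fixed before a number means anything? Here the level is ωB97M-V/def2-TZVP//B3LYP-D3(BJ)/def2-SVP in the gas phase and the energies are given in electronic energy, unless something else is named; a barrier is counted from the separated molecules. Under that convention the saddle point stands at a barrier of 12.1 kcal/mol in electronic energy above the separated molecules at ωB97M-V/def2-TZVP//B3LYP-D3(BJ)/def2-SVP in the gas phase. On the height: the blind forecast of 23.0 kcal/mol for the barrier in electronic energy above the separated molecules at ωB97M-V/def2-TZVP//B3LYP-D3(BJ)/def2-SVP in the gas phase was 10.9 kcal/mol too high. The blind forecast of -13.0 kcal/mol for the reaction energy in electronic energy between the separate, relaxed molecules of the two sides at ωB97M-V/def2-TZVP//B3LYP-D3(BJ)/def2-SVP in the gas phase was 3.2 kcal/mol too high.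

What does the bare electronic energy leave out? Zero-point energy is the vibrational energy that a molecule keeps even in its lowest state. With it included, the calculation gives a barrier of 14.2 kcal/mol in electronic energy with zero-point energy above the separated molecules at ωB97M-V/def2-TZVP//B3LYP-D3(BJ)/def2-SVP in the gas phase. The enthalpy version is a barrier of 13.3 kcal/mol in enthalpy above the separated molecules at ωB97M-V/def2-TZVP//B3LYP-D3(BJ)/def2-SVP in the gas phase. The next kind to ask about is free energy, where the same saddle point has a barrier of 28.4 kcal/mol in free energy (harmonic, 1 atm) above the separated molecules at ωB97M-V/def2-TZVP//B3LYP-D3(BJ)/def2-SVP in the gas phase. A different handling of the low modes yields a barrier of 28.9 kcal/mol in free energy (low modes after Grimme, 1 atm) above the separated molecules at ωB97M-V/def2-TZVP//B3LYP-D3(BJ)/def2-SVP in the gas phase. Changing the standard state as well leaves a barrier of 27.0 kcal/mol in free energy (low modes after Grimme, 1 M) above the separated molecules at ωB97M-V/def2-TZVP//B3LYP-D3(BJ)/def2-SVP in the gas phase.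

What do other levels say about the same geometries? Keeping the structures of the saddle point and of the minima on both sides as B3LYP-D3(BJ)/def2-SVP gave them, the barrier in electronic energy above the separated molecules in the gas phase is 8.2 kcal/mol at B3LYP-D3(BJ)/def2-SVP, 10.4 kcal/mol at PBE0-D3(BJ)/def2-TZVP, 16.1 kcal/mol at ωB97X-D/def2-TZVP and 12.1 kcal/mol at ωB97M-V/def2-TZVP. And a surrounding medium? In the first case, going from the gas phase to the SMD (solvation model based on density) continuum model of toluene at B3LYP-D3(BJ)/def2-SVP, in electronic energy, moves the barrier, counted from the separated molecules, by 0.8 kcal/mol, which counts as about the same. For the other solvent, going from the gas phase to the SMD (solvation model based on density) continuum model of acetonitrile at B3LYP-D3(BJ)/def2-SVP, in electronic energy, moves the barrier, counted from the separated molecules, by 0.5 kcal/mol, which counts as about the same.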